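I start with what is drawn. The reactant is `Clc1ccc(/[CH:3]=[CH:8]/[CH2:2][O:6][C:1]#[N:4])cc1`. A chlorophenyl ring sits on C3. C3 is double-bonded to C8, and C8 carries the methylene carbon C2. C2 is bonded to O6, O6 to C1, and C1 holds a triple bond to N4. That is a cyanate group hanging on an allyl chain.

Now the product, `Clc1ccc([C@@H:3]([N:4]=[C:1]=[O:6])[CH:8]=[CH2:2])cc1`. N4 is attached to C3, the carbon beside the aryl ring. C2 is a terminal alkene carbon. The heteroatom group is now an isocyanate, bound through nitrogen.

I list the changes. N4-C3 forms. O6-C2 breaks. C2-C8 rises to a double bond. C8-C3 drops to a single bond. C1-O6 rises to a double bond, and in the cyanate unit N4-C1 drops to a double bond. I count the atoms involved: C3, C8, C2, O6, C1, N4. The reacting atoms form a ring of six at the transition state.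

My questions. Do the carbon-oxygen break and the carbon-nitrogen closure run side by side, or one after the other? Where on the path is the top? How high is it?

Conventions before any number. Here by bond order is meant the Wiberg bond order in the IAO basis, by charge the IAO charge. Also, what follows is electronic energy at B3LYP-D3(BJ)/def2-SVP in the gas phase wherever nothing else is named, with each barrier counted from the minimum at the reactant end of the path.

I walk the path from the reactant end. I stop at a point on the way and look at how N4 stands to C3 and how O6 stands to C2. There, 25% into the stretch of the path in which the bonds change, the electronic energy at B3LYP-D3(BJ)/def2-SVP in the gas phase stands at 12.6 kcal/mol above the minimum at the reactant end of the path; N4-C3 is 2.59 Å long (bond order 0.11), O6-C2 is 2.00 Å long (0.38).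

That leads to the question of sequence. In the calculation, along the path N4-C3 lags behind O6-C2.

Where is the top? I find that the transition state comes at 31% of the stretch of the path in which the bonds change.

How high is it? The path itself has a barrier of 12.9 kcal/mol in electronic energy above the minimum at the reactant end of the path at B3LYP-D3(BJ)/def2-SVP in the gas phase. Single points on the same geometries yield a barrier of 18.0 kcal/mol in electronic energy above the minimum at the reactant end of the path at ωB97M-V/def2-TZVP//B3LYP-D3(BJ)/def2-SVP in the gas phase.

Next I look at the product end. What I want to see is how close N4 has come to C3, how distant O6 is from C2, and where the energy stands. Computed there, 98% into the stretch of the path in which the bonds change, the electronic energy at B3LYP-D3(BJ)/def2-SVP in the gas phase stands at 12.0 kcal/mol below the minimum at the reactant end of the path; N4-C3 is 1.53 Å long (bond order 0.87), O6-C2 is 2.87 Å long (0.01).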